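`C/[N:3]=[N+:7](\C)[N-:1]C.c1csc([C:8]#[CH:4])c1`

Each of the three nitrogens N1, N3 and N7 carries a methyl group, C8 of the alkyne carries a thiophene ring, and C4 carries a hydrogen and nothing else. The step as drawn is `C/[N:3]=[N+:7](\C)[N-:1]C.c1csc([C:8]#[CH:4])c1>>C[N:3]1[N:7](C)[N:1](C)[C:8](c2cccs2)=[CH:4]1`. Partner A is `C/[N:3]=[N+:7](\C)[N-:1]C`, which bears N1, N3 and N7, and partner B is `[CH:4]#[C:8]c1cccs1`, which bears C4 and C8. The step drawn here, read from left to right, is a 1,3-dipolar cycloaddition of an azimine to an alkyne.

In partner A the drawing puts a formal plus charge on N7 and a formal minus charge on N1, with a double bond from N7 to N3. Two bonds have to form, N3-C4 and N1-C8, and they close a ring of five atoms in the product. N3-N7 drops to a single bond, and C4-C8, drawn as a triple bond, drops to a double bond. In the product N1, N7 and N3 stand in a row inside the ring, each still with its methyl group. C4 keeps its hydrogen and C8 keeps the thiophene ring.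

The forecaster reasoned that the three methyl groups raise the energy of partner A and that this should pull the barrier down. The forecaster took N3 for the electrophilic end of partner A, probably a mistake since resonance makes the two ends N1 and N3 alike, and reasoned that N3 should engage the unsubstituted carbon C4 first. The thiophene ring was thought to absorb the electron deficiency left at C8. N1-C8 was expected to trail N3-C4 at the saddle point. The forecaster guessed a distance for each forming bond.

At the saddle point the reacting atoms form a ring of five atoms. The optimised structure has lengths of 1.97 Å for N3-C4 and 2.44 Å for N1-C8 at the transition state. The saddle point carries a single imaginary frequency of 364i cm-1. Of the stretching of the two forming bonds in the imaginary mode, N3-C4 makes up 81%. The blind forecast of 2.15 Å for N3-C4 at the transition state was 0.18 Å too long. Turning to the carbon that bears the thiophene ring, the forecast of 2.35 Å for N1-C8 was 0.09 Å too short, which counts as a hit.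

How far has each forming bond come? By bond order is meant the Wiberg bond order in the IAO basis, by charge the IAO charge, at B3LYP-D3(BJ)/def2-SVP. N3-C4 has covered 37% of the way to its product bond order at the transition state, and N1-C8 has covered 19% of the way to its product bond order. In the same terms the structure has N3-C4 with a bond order of 0.42 and N1-C8 with a bond order of 0.20. Next comes the sequence along the path. Along the path N1-C8 lags behind N3-C4. The blind forecast that N3-C4 would be further along than N1-C8 at the transition state holds: at the transition state, N1-C8 is less advanced than N3-C4.

Where does this saddle point lie between the two ends? The two forming bonds have made 28% of their change in bond order on average at the transition state, and the transition state is early. The path runs in one stage.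

Now the height of the step. What follows is free energy (low modes after Grimme, 1 M) at ωB97M-V/def2-TZVP on geometries from B3LYP-D3(BJ)/def2-SVP in the gas phase wherever nothing else is named, with each barrier counted from the separated molecules. The calculation gives a barrier of 36.7 kcal/mol in free energy (low modes after Grimme, 1 M) above the separated molecules at ωB97M-V/def2-TZVP//B3LYP-D3(BJ)/def2-SVP in the gas phase. The blind forecast of 22.0 kcal/mol for the barrier in free energy (low modes after Grimme, 1 M) above the separated molecules at ωB97M-V/def2-TZVP//B3LYP-D3(BJ)/def2-SVP in the gas phase was 14.7 kcal/mol too low. The surroundings can be changed as well. Going from the gas phase to the SMD (solvation model based on density) continuum model of acetonitrile at B3LYP-D3(BJ)/def2-SVP, in electronic energy, lowers the barrier, counted from the separated molecules, by 1.8 kcal/mol.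

Where does the step end? The drawn product comes with a reaction energy of -38.8 kcal/mol in free energy (low modes after Grimme, 1 M) between the separate, relaxed molecules of the two sides at ωB97M-V/def2-TZVP//B3LYP-D3(BJ)/def2-SVP in the gas phase.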